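A: Here is the step as drawn: `CCN(CC)c1cc2oc(=O)c(-c3ncco3)cc2[cH:7][cH:9]1.[CH3:6]>>CCN(CC)[C]1C=c2oc(=O)c(-c3ncco3)cc2=[CH:7][C@H:9]1[CH3:6]`. C9 carries one hydrogen. One of its ring neighbours is the carbon bearing the diethylamino group, and the other is C7, which also carries one hydrogen.

B: What is attached elsewhere on the substrate?

A: C7 is bonded to a ring-fusion carbon. The second six-membered ring holds a carbonyl group and a five-membered ring containing nitrogen and oxygen.

B: And the other partner?

A: The methyl radical, whose carbon is C6.

In kind, the step is an attack of a small carbon radical on a carbon of a six-membered aromatic ring.

B: Which bonds change in the drawing?

A: One bond forms, C9-C6, and none breaks. C9-C7 turns into a single bond. In the product, C9 bears both the methyl group and its hydrogen, and the carbon bearing the diethylamino group holds the unpaired electron.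

B: How long is the new bond at the transition state?

A: The computation finds C9-C6 of length 2.17 Å in the transition state, and C9-C6 measuring 1.55 Å at the path's product end.

B: What about the ring bond C9-C7? How much does it differ between the three structures?

A: That ring bond shows C9-C7 of length 1.37 Å at the reactant end, C9-C7 measuring 1.40 Å in the transition state and C9-C7 measuring 1.50 Å at the end of the path.

B: How high is the climb, and where do the energies of the two sides lie?

A: For the energies, counting starts at the separated molecules, in gas-phase electronic energy.

The neural network potential OrbMol v2 produced structures and energies.

A: The addition faces a barrier that comes to 7.8 kcal/mol. The barrier is that of one initial conformer.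

B: And the two sides?

A: The step closes with a -15.8 kcal/mol reaction energy between the separated, relaxed molecules of both sides. The potential was built to copy ωB97M-V/def2-TZVPD. The energy of the separated reactants was raised by four tenths of a kcal/mol, to match DFT on related steps.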